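The bonds to be made and broken can be read from the labels of `O=[N+]([O-])c1ccc([S@:4]([CH2:1][CH:6]=[CH2:8])=[O:7])cc1>>O=[N+]([O-])c1ccc([S:4][O:7][CH2:8][CH:6]=[CH2:1])cc1`: C8-O7 forms between the sulfinyl oxygen O7 and the terminal alkene carbon C8, and C1-S4 breaks between sulfur and the allylic methylene carbon. The reactant is an allyl aryl sulfoxide. Its sulfur S4, a stereocentre as drawn, carries three groups: the oxygen O7, the allyl chain through C1, and a benzene ring with a nitro group para to sulfur. The chain runs from the methylene carbon C1 through the methine carbon C6 to C8, a methylene end joined to C6 by the double bond. Hydrogen is the one substituent on C1, C6 and C8 apart from the chain itself and sulfur. In the same step C6-C1 rises to a double bond, C8-C6 drops to a single bond, and S4-O7 drops to a single bond. At the transition state the reacting atoms S4, O7, C8, C6 and C1 form a ring of five atoms. The product is an allyl sulfenate ester: O7 now links S4 to C8, which bears oxygen, and C1 is the new methylene end of the alkene.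

The numbers of 32 reactions of our own computing, each, as drawn, a [2,3]-sigmatropic rearrangement of an allylic sulfoxide or selenoxide (the Mislow-Evans type), stand together on a card (a summary in numbers, counted over reactions of one class) of this reaction's class; these reactions all start from an allyl methyl sulfoxide with a group on the middle carbon or an (E) group on the far end carbon of the allyl part, or a sulfoxide with an unsubstituted allyl group and a carbon group other than methyl on sulfur; each holds 11 to 15 non-hydrogen atoms in all. Measured from the minimum at the reactant end of the path, every barrier here is an electronic energy at ωB97M-V/def2-TZVP//B3LYP-D3(BJ)/def2-SVP in the gas phase. On the card the middle eight tenths of the barriers run from 23.0 kcal/mol to 26.3 kcal/mol, around a median of 24.4 kcal/mol. Tried on its own members, each left out in turn, the median of the others misses the calculated barrier by 1.3 kcal/mol on the mean; 81% of these estimates lie within two kcal/mol. For this reaction the estimate, the median of the other members, is 24.5 kcal/mol. Computed, this reaction's barrier comes to 22.8 kcal/mol. This barrier lies under the lower end of the span in which eight of ten of the card's barriers lie. 1.7 kcal/mol too high: so the estimate came out, a miss larger than the card's mean error of 1.3 kcal/mol. At the saddle point, eight of ten of the card's reactions show C8-O7 at 2.03 Å to 2.13 Å; estimate 2.06 Å, calculation 2.15 Å; eight of ten of the card's reactions show C1-S4 at 2.44 Å to 2.61 Å; estimate 2.48 Å, calculation 2.48 Å.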